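Start with the groups that sit around the reacting atoms in the reaction as drawn: `COc1ccc([C:1](=[O:7])[CH2:6][B:5](C)C)cc1>>COc1ccc([C:1]([O:7][B:5](C)C)=[CH2:6])cc1`. The step drawn here, read from left to right, is a 1,3-shift of boron from carbon to oxygen in an alpha-boryl ketone.

What do you have on the left? `COc1ccc([C:1](=[O:7])[CH2:6][B:5](C)C)cc1` is one neutral molecule, with no second partner and no formal charge anywhere. Its carbonyl carbon C1 carries three neighbours: the oxygen O7, joined by a double bond; the methylene carbon C6; and a benzene ring. That ring has six carbons, and a methoxy group stands on the ring carbon directly across from the one attached to C1. And where is the boron? B5 is bonded to C6 and carries two methyl groups, which gives it three bonds in all. C6 carries two hydrogens besides its bonds to C1 and B5. O7 has C1 as its one neighbour.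

Now read along the chain O7, C1, C6, B5. You have boron at one end of it and oxygen at the other, with two carbons between them. Which bonds change along this chain? B5-O7 forms, joining two atoms that have no bond between them on the left. B5-C6 breaks. C6-C1 rises to a double bond. C1-O7 drops to a single bond.

What is new on the right? In `[CH2:6]=[C:1]([O:7][B:5](C)C)c1ccc(OC)cc1`, O7 is the link between C1 and B5, and B5 bears O7 and its two methyl groups. C6 is now a terminal methylene, bearing two hydrogens and its double bond to C1. C1 bears O7, C6 and the benzene ring.

Counted from the reactant at its lowest located minimum: electronic energies, gas phase, geometries from B3LYP-D3(BJ)/def2-SVP throughout. This step's barrier reads 8.3 kcal/mol at B3LYP-D3(BJ)/def2-SVP and 9.9 kcal/mol at B3LYP-D3(BJ)/def2-TZVP, a move by +1.6 kcal/mol. Of its class 50 steps are computed alike: for them that move has a median of +1.4 kcal/mol, and eight of ten lie between +0.7 kcal/mol and +1.7 kcal/mol: this step lies inside that span. For a next step of this class computed alike: add the class's median to the barrier at B3LYP-D3(BJ)/def2-SVP and allow for 0.7 kcal/mol: in eight of ten or more of these steps the sum lay that near the barrier at B3LYP-D3(BJ)/def2-TZVP. This step's own sum, 9.7 kcal/mol, misses its barrier at B3LYP-D3(BJ)/def2-TZVP by 0.2 kcal/mol: within the allowance; with nothing added the two barriers lie 1.6 kcal/mol apart; this step is one of the 50 steps counted.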